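The bonds to be made and broken carry their atom labels in the reaction as drawn: `N[O:6][CH3:4].N/[N:3]=[CH:8]\N>>N[N:3]([CH:8](N)[O:6]N)[CH3:4]`. A class here gathers steps in which the same bonds change; in this step a carbon-nitrogen bond forms, a carbon-oxygen bond forms, a carbon-oxygen bond breaks and a carbon-nitrogen double bond becomes a single bond; its fellow members are steps that start from two molecules, from a public data set, recomputed here. Membership goes by the changing bonds and by which of them share an atom, not by what else the molecules bear; the largest member has 10 non-hydrogen atoms. One molecule, `N[O:6][CH3:4]`, is a chain of three heavy atoms: the methyl carbon C4, with its three hydrogens, is bonded to O6, and O6 bears an amino group on its other side. The other molecule, `N/[N:3]=[CH:8]\N`, has a double bond between C8 and N3. C8 bears one hydrogen and an amino group, and N3 bears an amino group. Neither molecule carries a formal charge. Four atoms react: C4, O6, C8 and N3. C4-O6 breaks. C4-N3 forms, on the nitrogen that bears the amino group. O6-C8 forms, on the carbon that bears the hydrogen and the other amino group. C8-N3 drops to a single bond. At the saddle point the reacting atoms form a ring of four atoms, in the order C4, O6, C8, N3. The product, `N[N:3]([CH:8](N)[O:6]N)[CH3:4]`, has two new bonds, C4-N3 and O6-C8. N3 now bears the methyl group, an amino group and C8, each by a single bond. C8 now bears a hydrogen, an amino group, N3 and O6. O6 links C8 to its amino group, and C4 bears its three hydrogens and N3. In this class two molecules meet at the saddle point; its barriers here are measured from the separated molecules, at B3LYP-D3(BJ)/def2-SVP, on that level's own geometries and harmonic frequencies, each gas ideal at 1 atm, 298.15 K. A Gibbs free energy of activation adds to the electronic barrier the changes in zero-point energy, thermal enthalpy and, times minus the temperature, entropy. The electronic barrier of this step, 71.4 kcal/mol, becomes 82.7 kcal/mol in free energy: the correction amounts to +11.3 kcal/mol. The entropy term alone comes to +12.5 kcal/mol: at the saddle point two molecules move as one unit, and free motion has turned into vibration. The class is counted over 65 steps: their median correction is +12.3 kcal/mol, and four in five of them fall between +10.7 kcal/mol and +14.0 kcal/mol; the step told here lies inside that range. With only the electronic barrier of a further step in hand: add 12.3 kcal/mol, keep 1.7 kcal/mol as margin; at least four of five counted steps lay inside. Here: 71.4 kcal/mol plus 12.3 kcal/mol makes 83.7 kcal/mol, against 82.7 kcal/mol computed: 1.0 kcal/mol apart, inside the margin. On the same geometries the more reliable ωB97M-V/def2-TZVP gives this step an electronic barrier of 79.0 kcal/mol.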